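`C[c:4]1[n:2][cH:7][cH:5][n:9][n:8]1.CC/[CH:11]=[CH:1]/[N+](=O)[O-]>>CC[C@H:11]1[C@@H:5]2[CH:7]=[N:2][C@@:4](C)([N:8]=[N:9]2)[C@@H:1]1[N+](=O)[O-]`

`C[c:4]1[n:2][cH:7][cH:5][n:9][n:8]1.O=[N+]([O-])/[CH:1]=[CH:11]/C1CC1>>C[C@@:4]12[N:2]=[CH:7][C@@H:5]([N:9]=[N:8]1)[C@@H:11](C1CC1)[C@@H:1]2[N+](=O)[O-]`

Taken from left to right as drawn, each of the two reactions is a Diels-Alder reaction of an azine with an alkene or allene.

One change separates the two drawings: the ethyl group on C11 of the ethyl member is a cyclopropyl group in the cyclopropyl member. The left-hand side of each reaction holds two molecules. One is the azine, the same in both members. It is a six-membered ring with three nitrogens. Going round it, the atoms run C4, N2, C7, C5, N9, N8, and C4 carries a methyl group. The other molecule is an alkene with its double bond between C1 and C11, a nitro group on C1 and the varied group on C11. The right-hand side of each reaction is a single bicyclic molecule. C4 and C5 are its bridgeheads, joined by three bridges: N2-C7, N8-N9 and C1-C11. Compared with the left-hand side, it has two new bonds, C4-C1 and C5-C11. C1-C11 drops to a single bond. C4-N8, C4-N2, N9-C5 and C7-C5 each drop to a single bond as well. N8-N9 rises to a double bond, and N2-C7 rises to a double bond. The varied group sits directly on C11 on both sides, so it stands on an atom whose bonds change. On the right-hand side, that atom is one end of the new bond C5-C11.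

Reaction energies are ranked with their signs, the more negative being the lower, and not ranked at 1.0 kcal/mol or less apart; reactants and products keep the structures optimised at B3LYP-D3(BJ)/def2-SVP, at whichever level their energy is computed; right-hand side less left-hand side, taken between the separate, relaxed molecules of the two sides: that is either member's reaction energy; the reaction energies compared are electronic ones, for the gas phase.

At M06-2X/def2-TZVP, -12.7 kcal/mol is computed as the reaction energy of the ethyl member, -11.0 kcal/mol as that of the cyclopropyl member; the two differ by 1.7 kcal/mol, with the ethyl member the lower.

The ethyl member has a reaction energy of -16.3 kcal/mol at ωB97M-V/def2-TZVP, the cyclopropyl member one of -15.1 kcal/mol; the two differ by 1.2 kcal/mol, with the ethyl member the lower.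

Subtracting the ethyl member's reaction energy from the cyclopropyl member's gives the energy of a formal exchange: the cyclopropyl member's reaction forwards, the ethyl member's backwards.

From M06-2X/def2-TZVP to ωB97M-V/def2-TZVP, -3.6 kcal/mol is the shift of the ethyl member's reaction energy and -4.1 kcal/mol that of the cyclopropyl member's; the difference between the two changes by 0.5 kcal/mol, from +1.7 kcal/mol to +1.2 kcal/mol.

For 319 counted pairs from 277 reactions of the class, a pair's difference changes by a median of 0.3 kcal/mol, against 2.9 kcal/mol for a reaction energy alone, both as sizes; in eight pairs out of ten the change is 0.7 kcal/mol or less; for the 234 pairs that can be ranked at M06-2X/def2-TZVP, the ranking at ωB97M-V/def2-TZVP is the same in 206, reversed in none and too close to call in 28; the pairs counted for the class include this pair.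

Given a further pair from this class, take the difference at ωB97M-V/def2-TZVP to be its value at M06-2X/def2-TZVP: within 0.7 kcal/mol of that value eight times out of ten; the ranking is kept in 206 of 234 ranked pairs; single reaction energies are shifted at least twice as much, 2.9 kcal/mol against 0.3 kcal/mol in the median; the accuracy of either level is not what these counts test.

In this pair the difference changes by 0.5 kcal/mol, within the rule's 0.7 kcal/mol; the ethyl member stays the lower member, at M06-2X/def2-TZVP and at ωB97M-V/def2-TZVP.

How often such an estimate holds was counted on some computed cases of the class; for further cases it may hold less often.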